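`C[C:9]1(C)[CH:8]=[CH:3][C:4](C(F)(F)F)=[CH:7][S:6]1`

Two methyl groups sit on C9, the saturated ring carbon bonded to S6. A trifluoromethyl group sits on C4, which lies between C3 and C7. What happens to this ring? The step as drawn is `C[C:9]1(C)[CH:8]=[CH:3][C:4](C(F)(F)F)=[CH:7][S:6]1>>C[C:9](C)=[CH:8]/[CH:3]=[C:4](/C(F)(F)F)[CH:7]=[S:6]`.

As drawn, from left to right, this step is a six-electron ring opening of a 2H-thiopyran, in which the bond from sulfur to the saturated ring carbon breaks, to an open-chain thiocarbonyl compound with a cis middle double bond.

The drawing settles which bonds change. S6-C9 breaks. S6-C7, C9-C8 and C3-C4 each rise to a double bond, while C8-C3 and C4-C7 each drop to a single bond.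

Which way should the energy run? The forecaster reasoned that the two methyl groups would make S6-C9 a relatively weak tertiary bond. It reasoned that they would also leave a well-stabilised alkene at C9 and ease the barrier somewhat. The forecaster argued that the thioaldehyde end would carry a weak pi bond. The forecaster judged that trade to be intrinsically costly. The forecaster concluded that the closed ring would lie below the open chain. It reasoned that this cost would make the transition state late and push the barrier up.

How high is the saddle point? Energies are given in electronic energy at ωB97M-V/def2-TZVP//B3LYP-D3(BJ)/def2-SVP in the gas phase and a barrier is counted from the reactant at its lowest located minimum, unless something else is named. The climb comes out as a 32.3 kcal/mol barrier above the reactant at its lowest located minimum, in electronic energy at ωB97M-V/def2-TZVP//B3LYP-D3(BJ)/def2-SVP in the gas phase. The blind forecast of 29.0 kcal/mol for the barrier in electronic energy above the reactant at its lowest located minimum at ωB97M-V/def2-TZVP//B3LYP-D3(BJ)/def2-SVP in the gas phase came out 3.3 kcal/mol too low.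

What does that climb become in other kinds of energy? With zero-point energy the calculation arrives at a 30.8 kcal/mol barrier above the reactant at its lowest located minimum, in electronic energy with zero-point energy at ωB97M-V/def2-TZVP//B3LYP-D3(BJ)/def2-SVP in the gas phase. Enthalpy brings a 31.0 kcal/mol barrier above the reactant at its lowest located minimum, in enthalpy at ωB97M-V/def2-TZVP//B3LYP-D3(BJ)/def2-SVP in the gas phase. Free energy brings a 29.7 kcal/mol barrier above the reactant at its lowest located minimum, in free energy (harmonic, 1 atm) at ωB97M-V/def2-TZVP//B3LYP-D3(BJ)/def2-SVP in the gas phase.

The treatment of low modes after Grimme gives each vibration an entropy between that of a harmonic oscillator and that of a free rotor, closer to the rotor the softer the vibration, while zero-point energy and enthalpy stay harmonic. That treatment yields a 30.1 kcal/mol barrier above the reactant at its lowest located minimum, in free energy (low modes after Grimme, 1 atm) at ωB97M-V/def2-TZVP//B3LYP-D3(BJ)/def2-SVP in the gas phase.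

The standard state is the last thing to vary. Here the harmonic treatment stands at a 29.7 kcal/mol barrier above the reactant at its lowest located minimum, in free energy (harmonic, 1 M) at ωB97M-V/def2-TZVP//B3LYP-D3(BJ)/def2-SVP in the gas phase. The treatment of low modes stands at a 30.1 kcal/mol barrier above the reactant at its lowest located minimum, in free energy (low modes after Grimme, 1 M) at ωB97M-V/def2-TZVP//B3LYP-D3(BJ)/def2-SVP in the gas phase.

From where is the climb counted? The minimum at the reactant end of the path is a starting point of its own, and from it the calculation shows a 32.3 kcal/mol barrier above the minimum at the reactant end of the path, in electronic energy at ωB97M-V/def2-TZVP//B3LYP-D3(BJ)/def2-SVP in the gas phase.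

Where does the step lead? The path ends with a 26.1 kcal/mol reaction energy between the minima at the two ends of the path, in electronic energy at ωB97M-V/def2-TZVP//B3LYP-D3(BJ)/def2-SVP in the gas phase. The calculation also holds a 20.3 kcal/mol reaction energy between the minima at the two ends of the path, in electronic energy at B3LYP-D3(BJ)/def2-SVP in the gas phase. The opening costs a 21.2 kcal/mol reaction energy between the reactant and the product, each at its lowest located minimum, in electronic energy at ωB97M-V/def2-TZVP//B3LYP-D3(BJ)/def2-SVP in the gas phase. The blind forecast of 10.0 kcal/mol for the reaction energy in electronic energy between the reactant and the product, each at its lowest located minimum at ωB97M-V/def2-TZVP//B3LYP-D3(BJ)/def2-SVP in the gas phase came out 11.2 kcal/mol too low.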